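`C[C:6]1=[CH:9][CH:7]=[CH:4]C1.O=C[CH:5]=[CH2:1]`

Two bonds have to be made: C6-C1 forms and C4-C5 forms. Nothing breaks outright. Within the diene `C[C:6]1=[CH:9][CH:7]=[CH:4]C1`, C6-C9 drops to a single bond and C7-C4 drops to a single bond, while C9-C7 rises to a double bond. Within the other reactant `O=C[CH:5]=[CH2:1]`, C1-C5 drops to a single bond. C6 carries the methyl group and C5 carries the aldehyde group, so the product `C[C@:6]12[CH:9]=[CH:7][C@H:4](C1)[C@H:5](C=O)[CH2:1]2` holds a carbon with four carbon neighbours at C6 and the aldehyde on the carbon next to C4. At the saddle point the reacting atoms form a ring of six; its shape is exo, with the enal s-cis.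

What has to be known before any height is quoted? The convention, stated once: barriers are counted from the separated molecules; unless something else is named they are given in electronic energy, in the gas phase, at B3LYP-D3(BJ)/def2-SVP. The saddle point and the minima on both sides were optimised at that level, and every other level named below is a single point on those geometries.

How high is the saddle point at the level that found it? The optimisation yields a barrier in electronic energy above the separated molecules at B3LYP-D3(BJ)/def2-SVP in the gas phase that comes to 6.5 kcal/mol. And what does the step return at the far side? The product side comes with a reaction energy of -26.0 kcal/mol in electronic energy between the separate, relaxed molecules of the two sides at B3LYP-D3(BJ)/def2-SVP in the gas phase.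

A sceptic now asks what is left of these figures once the level is exchanged. Take the levels one name at a time. With the first of them the calculation finds a barrier in electronic energy above the separated molecules at PBE0-D3(BJ)/def2-TZVP//B3LYP-D3(BJ)/def2-SVP in the gas phase that comes to 7.1 kcal/mol. As for the shift, set against B3LYP-D3(BJ)/def2-SVP, PBE0-D3(BJ)/def2-TZVP//B3LYP-D3(BJ)/def2-SVP moves the barrier, counted from the separated molecules, by 0.6 kcal/mol, which counts as about the same, both in electronic energy in the gas phase. Its companion figure is a reaction energy of -30.5 kcal/mol in electronic energy between the separate, relaxed molecules of the two sides at PBE0-D3(BJ)/def2-TZVP//B3LYP-D3(BJ)/def2-SVP in the gas phase.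

Next in line stands a barrier in electronic energy above the separated molecules at M06-2X/def2-TZVP//B3LYP-D3(BJ)/def2-SVP in the gas phase that comes to 12.2 kcal/mol. Here set against B3LYP-D3(BJ)/def2-SVP, M06-2X/def2-TZVP//B3LYP-D3(BJ)/def2-SVP raises the barrier, counted from the separated molecules, by 5.6 kcal/mol, both in electronic energy in the gas phase. The two sides are separated by a reaction energy of -26.0 kcal/mol in electronic energy between the separate, relaxed molecules of the two sides at M06-2X/def2-TZVP//B3LYP-D3(BJ)/def2-SVP in the gas phase.

What of the third family, which appears with three basis sets? Begin with the basis set of the geometry itself, where set against B3LYP-D3(BJ)/def2-SVP, ωB97X-D/def2-SVP//B3LYP-D3(BJ)/def2-SVP raises the barrier, counted from the separated molecules, by 3.9 kcal/mol, both in electronic energy in the gas phase. Then comes the basis set with diffuse functions, which on the same geometries brings a barrier in electronic energy above the separated molecules at ωB97X-D/6-311+G(d,p)//B3LYP-D3(BJ)/def2-SVP in the gas phase that comes to 12.7 kcal/mol. Against the starting value, set against B3LYP-D3(BJ)/def2-SVP, ωB97X-D/6-311+G(d,p)//B3LYP-D3(BJ)/def2-SVP raises the barrier, counted from the separated molecules, by 6.1 kcal/mol, both in electronic energy in the gas phase. For the remaining basis set, set against B3LYP-D3(BJ)/def2-SVP, ωB97X-D/def2-TZVP//B3LYP-D3(BJ)/def2-SVP raises the barrier, counted from the separated molecules, by 7.9 kcal/mol, both in electronic energy in the gas phase.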